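A: Start with the drawing: `CO[C@H:3]([CH:6]=[CH2:9])[CH2:2][C:8](c1ccccc1)=[CH2:7]>>CO/[CH:3]=[CH:6]\[CH2:9][CH2:7][C:8](c1ccccc1)=[CH2:2]`. C3 carries the methoxy group and a hydrogen, and it is bonded to C6 of the vinyl group and to the methylene carbon C2. C8, next to C2, carries the phenyl ring and the methylene end C7.

B: And on the right?

A: The methoxy group still stands on C3, and the phenyl ring still stands on C8. C9-C7 forms and C3-C2 breaks. C6-C3 rises to a double bond, C2-C8 rises to a double bond, C9-C6 drops to a single bond and C8-C7 drops to a single bond. The step drawn here, read from left to right, is a Cope rearrangement.

B: Which structures are we working from?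

A: The saddle point and the minima on both sides were optimised at B3LYP-D3(BJ)/def2-SVP. At the saddle point the reacting atoms form a ring of six atoms, a boat. Every other level is a single point on those structures.

B: How high is the barrier at the level of the optimisation? What number does each single point give, and how far does it lie from the first?

A: What follows is electronic energy at B3LYP-D3(BJ)/def2-SVP in the gas phase wherever nothing else is named, with each barrier counted from the reactant at its lowest located minimum. For this step the calculation gives a 36.9 kcal/mol barrier in electronic energy above the reactant at its lowest located minimum at B3LYP-D3(BJ)/def2-SVP in the gas phase.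

B: Now the single point on the same basis set.

A: That one gives a 39.7 kcal/mol barrier in electronic energy above the reactant at its lowest located minimum at PBE0-D3(BJ)/def2-SVP//B3LYP-D3(BJ)/def2-SVP in the gas phase. The next single point, with another basis set, comes out at a 45.0 kcal/mol barrier in electronic energy above the reactant at its lowest located minimum at ωB97X-D/def2-TZVP//B3LYP-D3(BJ)/def2-SVP in the gas phase. The third brings a 43.2 kcal/mol barrier in electronic energy above the reactant at its lowest located minimum at M06-2X/6-31G(d)//B3LYP-D3(BJ)/def2-SVP in the gas phase.

B: What about the two ends of the step, in the same order?

A: Between reactant and product the calculation finds a reaction energy in electronic energy between the separate, relaxed molecules of the two sides at B3LYP-D3(BJ)/def2-SVP in the gas phase that comes to -4.1 kcal/mol. The first single point has a reaction energy in electronic energy between the separate, relaxed molecules of the two sides at PBE0-D3(BJ)/def2-SVP//B3LYP-D3(BJ)/def2-SVP in the gas phase that comes to -4.3 kcal/mol. The second has a reaction energy in electronic energy between the separate, relaxed molecules of the two sides at ωB97X-D/def2-TZVP//B3LYP-D3(BJ)/def2-SVP in the gas phase that comes to -2.8 kcal/mol. The third has a reaction energy in electronic energy between the separate, relaxed molecules of the two sides at M06-2X/6-31G(d)//B3LYP-D3(BJ)/def2-SVP in the gas phase that comes to -2.3 kcal/mol.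

B: Now the barriers again, each against the level of the optimisation.

A: Set against B3LYP-D3(BJ)/def2-SVP, PBE0-D3(BJ)/def2-SVP//B3LYP-D3(BJ)/def2-SVP raises the barrier, counted from the reactant at its lowest located minimum, by 2.8 kcal/mol, both in electronic energy in the gas phase.

B: And the second single point?

A: Set against B3LYP-D3(BJ)/def2-SVP, ωB97X-D/def2-TZVP//B3LYP-D3(BJ)/def2-SVP raises the barrier, counted from the reactant at its lowest located minimum, by 8.0 kcal/mol, both in electronic energy in the gas phase.

B: And the third?

A: Set against B3LYP-D3(BJ)/def2-SVP, M06-2X/6-31G(d)//B3LYP-D3(BJ)/def2-SVP raises the barrier, counted from the reactant at its lowest located minimum, by 6.3 kcal/mol, both in electronic energy in the gas phase.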